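A: Start with `N=[C:9]=[C:8](N)[C:2](O)=[O:7]`. C9 is the middle carbon of a chain in which an imine nitrogen, C9 and C8 are joined by two cumulated double bonds. C8 carries an amino group and the carboxyl carbon C2. C2 bears a hydroxyl group and the carbonyl oxygen O7.

B: And the product?

A: It is `[H]/N=[C:9]1/[O:7][C:2](O)=[C:8]1N`. C9-O7 forms. That closes a ring of four atoms: C9, O7, C2 and C8. Within it C8-C9 drops to a single bond, C2-C8 rises to a double bond and C2-O7 drops to a single bond. The hydroxyl group stays on C2, the amino group on C8, and the imine nitrogen stays outside the ring on C9.

B: What would one say from the drawings alone?

A: A forecaster who saw only the structures reasoned that the oxygen lone pair would attack C9 with the atoms already close to their places. It thought that the amino group would make C9 a poorer target, and that the hydroxyl group would make O7 a poorer nucleophile. Against these penalties the forecaster held that such a central carbon should accept oxygen readily, so it expected a moderate barrier.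

B: And the position of the saddle point?

A: The forecaster argued that a small ring should make the closure costly in energy, so the transition state should be late. With a single bond forming and the electrons shifting along with it, the forecaster expected one stage with no intermediate.

B: Then conventions, please, and afterwards the path.

A: Throughout, energies are given in electronic energy at B3LYP-D3(BJ)/def2-SVP in the gas phase, unless something else is named, and a barrier is counted from the minimum at the reactant end of the path. Also, bond orders are Wiberg bond orders in the IAO basis and charges are IAO charges.

B: Where do C9 and O7 stand at the start of the stretch?

A: The calculation gives a clear distance between them: at 1% of the stretch of the path in which the bonds change the electronic energy at B3LYP-D3(BJ)/def2-SVP in the gas phase is 18.0 kcal/mol above the minimum at the reactant end of the path, with C9-O7 at 2.32 Å (bond order 0.08).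

B: Next the top. Where is it?

A: On the same scale, the transition state lies at 66% of the stretch of the path in which the bonds change. On the position: the blind forecast that the transition state would be late does not hold: judged by how far the bond changes have come, the transition state is central.

B: How high is it?

A: The calculation gives a 32.6 kcal/mol barrier in electronic energy above the minimum at the reactant end of the path at B3LYP-D3(BJ)/def2-SVP in the gas phase. With the second functional on the same geometry it gives a 31.2 kcal/mol barrier in electronic energy above the minimum at the reactant end of the path at ωB97M-V/def2-TZVP//B3LYP-D3(BJ)/def2-SVP in the gas phase.

B: And the estimate of the height?

A: On the height: the blind forecast of 22.0 kcal/mol for the barrier in electronic energy above the minimum at the reactant end of the path at B3LYP-D3(BJ)/def2-SVP in the gas phase came out 10.6 kcal/mol too low.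

B: Now look at the new ring bond near the product end of the stretch.

A: There the ring is drawn closed, and at 98% of the stretch of the path in which the bonds change the electronic energy at B3LYP-D3(BJ)/def2-SVP in the gas phase is 29.8 kcal/mol above the minimum at the reactant end of the path, with C9-O7 at 1.54 Å (bond order 0.76).

B: Is there any stop between the two ends?

A: On the profile: the blind forecast that the path would run in one stage holds: the path runs in one stage.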